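We have two bonds on the board in `c1cccc2c1cccc2-c1[c:3](c(c2c(cc(cc2o1)Br)Br)=O)[O-:2].[CH3:1][Cl:4]>>[CH3:1][O:2][c:3]1c(-c2c3c(cccc3)ccc2)oc2cc(cc(Br)c2c1=O)Br.[Cl-:4]`: O2-C1 forms and C1-Cl4 breaks. The substrate carries its negative charge on O2, which is bonded to C3. In the chloromethane, C1 bears three hydrogens and Cl4. In the product O2 is bonded to both C3 and C1, and Cl4 stands alone with the negative charge. The drawing shows a displacement of halide from an alkyl halide by an aryloxide.

Let us put our questions plainly. How high is the saddle point that lies between these two sides? If one of us quotes a barrier in one kind of energy and another of us in a second kind, how far apart do the two numbers stand? And from where is each of us counting?

Before any energy goes on the board, a word on our terms: energies are gas-phase electronic energy, measured from the separated molecules, except where stated. The neural network potential OrbMol v2 yielded structures and energies.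

We begin with the bare electronic energy. For this step we write down an 8.9 kcal/mol barrier in electronic energy above the separate molecules. The barrier rests on one starting conformer.

Next on the board comes free energy, with its low modes treated after Grimme. That treatment counts each vibration as something between an oscillator and a free rotor, the softer the vibration the closer to the rotor. For our step, the barrier measured from the separated molecules rises by 12.2 kcal/mol as free energy (Grimme's treatment of low modes, 1 atm and 298 K) is used instead of electronic energy. We now have a 21.1 kcal/mol barrier in free energy above the isolated molecules.

Now the last question: do we count from the two molecules apart, or from the pair that they form? From the complex of the two partners the electronic barrier is 10.1 kcal/mol higher than from the separate molecules. On that second count we write a 19.0 kcal/mol barrier in electronic energy above the complex of the two partners. Free energy on the same count gives us a 20.2 kcal/mol barrier in free energy above the complex of both partners. The potential was trained to match ωB97M-V in def2-TZVPD.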